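`C[C:2](=[O:1])[N:4](C)[SiH2:8]C(F)(F)F`

The silicon atom Si8 carries two hydrogens and a trifluoromethyl group, the nitrogen N4 carries a methyl group, and the carbon C2 carries another methyl group, as the drawn reaction shows: `C[C:2](=[O:1])[N:4](C)[SiH2:8]C(F)(F)F>>C/[C:2]([O:1][SiH2:8]C(F)(F)F)=[N:4]\C`. As drawn, from left to right, this step is a 1,3-shift of a silyl group from nitrogen to oxygen. The reactant, `C[C:2](=[O:1])[N:4](C)[SiH2:8]C(F)(F)F`, is an amide of acetic acid: C2 is the carbonyl carbon, double-bonded to O1 and single-bonded to N4, while O1 has C2 as its only neighbour and N4 has three neighbours, namely C2, its methyl carbon and Si8. The product, `C/[N:4]=[C:2](\C)[O:1][SiH2:8]C(F)(F)F`, is a silyl imidate and an isomer of the reactant, in which O1 has two neighbours, C2 and Si8, and N4 has two, C2 and its methyl carbon. The atoms O1, C2 and N4 make up a three-atom chain, with Si8 bonded to the nitrogen end on the left side and to the oxygen end on the right. On the product side Si8-O1 is the new bond, and Si8-N4 is gone. N4-C2 rises to a double bond, and C2-O1 drops to a single bond. Neither species carries a formal charge. Both levels are run on one set of geometries, from B3LYP-D3(BJ)/def2-SVP; electronic energies in the gas phase are used throughout; a reaction energy is the difference between the reactant and the product, each at its lowest located minimum. This step's reaction energy is 4.7 kcal/mol at B3LYP/def2-SVP and 6.4 kcal/mol at B3LYP-D3(BJ)/def2-SVP: a shift of +1.7 kcal/mol. Among the 198 steps counted for this class, the shift has its median at +1.9 kcal/mol; +1.0 kcal/mol to +3.6 kcal/mol holds eight of ten; among those counted, this step lies inside that span. For a further step in this class, add 1.9 kcal/mol to its reaction energy at B3LYP/def2-SVP to estimate the one at B3LYP-D3(BJ)/def2-SVP; the margin is 1.7 kcal/mol (how far the span above reaches from its median); such a margin covers the move from one level to the other and says nothing of the error left at the second. Applied to this step, the rule turns 4.7 kcal/mol into 6.6 kcal/mol (plus 1.9 kcal/mol); at B3LYP-D3(BJ)/def2-SVP the calculation gives 6.4 kcal/mol, a gap of 0.2 kcal/mol, inside the margin.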